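The forecaster had only the drawn structures, the list of bonds that change, and the method to be used. It had no energy, no distance and no geometry from the calculation. The starting material is `C/[CH:1]=[CH:7]\[N:2]=[C:5](/C)O`, an open chain that runs from C1 through C7 and N2 to C5. C1 carries a methyl group. C5 carries a methyl group and a hydroxyl group. The product is `C[CH:1]1[CH:7]=[N:2][C:5]1(C)O`, a ring of four atoms. Going from one drawing to the other, C5-C1 forms as the only new bond, and nothing breaks. C7-C1 drops to a single bond, C7-N2 rises to a double bond, and C5-N2 drops to a single bond. The carbon-oxygen bond on C5 stays as it is.

From these drawings the forecaster reasoned that the closure should cost energy overall. It reasoned that the open chain would profit from its two conjugated double bonds, while the small ring would keep only one isolated double bond. The forecaster inferred that a product lying above the reactant should have a transition state that looks like the product. It therefore expected a late saddle point. For the barrier, the forecaster thought that the hydroxyl group on C5 might help somewhat through its lone pair. It also held that the nitrogen would stabilise the open form, so that the climb should exceed that of an all-carbon chain. For the new bond, the forecaster expected a distance suited to a late closure, with the bond on its way but still incomplete.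

Now to the calculation, geometry before energy. In the transition state the reacting atoms form a ring of four atoms, and the calculation gives C5-C1 at 2.14 Å at the transition state, with a single imaginary frequency of 551i cm-1. In the finished ring the calculation puts C5-C1 at 1.59 Å at the product end of the path. One note on bookkeeping: bond orders are Wiberg bond orders in the IAO basis and charges are IAO charges, at B3LYP-D3(BJ)/def2-SVP. On that measure, C5-C1 has made 47% of its change in bond order at the transition state. The saddle point carries a C5-C1 bond order of 0.46. The other ring bonds show a C7-C1 bond order of 1.32, a C7-N2 bond order of 1.57 and a C5-N2 bond order of 1.23. As for the course of the path, the path has a single stage.

The question of cost comes next, and a convention is needed for it: what follows is electronic energy at M06-2X/def2-TZVP on geometries from B3LYP-D3(BJ)/def2-SVP in the gas phase wherever nothing else is named, with each barrier counted from the minimum at the reactant end of the path. For the closure the calculation gives a barrier of 48.2 kcal/mol in electronic energy above the minimum at the reactant end of the path at M06-2X/def2-TZVP//B3LYP-D3(BJ)/def2-SVP in the gas phase. For the ring against the open chain it gives a reaction energy of 18.3 kcal/mol in electronic energy between the minima at the two ends of the path at M06-2X/def2-TZVP//B3LYP-D3(BJ)/def2-SVP in the gas phase.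

That leaves the three guesses, taken one at a time. On the height of the climb, the blind forecast of 43.0 kcal/mol for the barrier in electronic energy above the minimum at the reactant end of the path at M06-2X/def2-TZVP//B3LYP-D3(BJ)/def2-SVP in the gas phase came out 5.2 kcal/mol too low. On where the saddle point lies along the path, the blind forecast that the transition state would be late does not hold: the saddle point is central. On the length of the new bond, the blind forecast of 2.12 Å for C5-C1 at the transition state came out 0.02 Å too short, which counts as a hit.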